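Look at the two molecules on the board, and start with what sits on each reacting atom. The first is `CC(C)[C:5]#[N+:8][C-:6](C)C`. Read it along the chain C5, N8, C6. C5 carries an isopropyl group and is tied to N8 by a triple bond. N8 holds the formal positive charge. C6, on the other side of N8, carries two methyl groups and the formal negative charge, and you will find no hydrogen on it. The second molecule is `C[N:1]=[CH2:9]`. Its N1 carries one methyl group and is double-bonded to C9, and C9 is a methylene end with two hydrogens. That gives you four atoms to keep apart, C5, C6, N1 and C9, and each of them takes a new bond.

Here is the whole step as drawn: `CC(C)[C:5]#[N+:8][C-:6](C)C.C[N:1]=[CH2:9]>>CC(C)[C:5]1=[N:8][C:6](C)(C)[N:1](C)[CH2:9]1`. As drawn, from left to right, this step is a 1,3-dipolar cycloaddition of a nitrile ylide to an imine.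

Now follow the labels across the arrow. C5-C9 forms, and C6-N1 forms: two new bonds. C9-N1 drops to a single bond. On the right of the arrow, N8 stands double-bonded to C5, and neither N8 nor C6 carries a formal charge. Count the ring in `CC(C)[C:5]1=[N:8][C:6](C)(C)[N:1](C)[CH2:9]1`: five atoms. The substituents stay where they were, with the isopropyl group on C5, both methyl groups on C6 and the methyl group on N1.

One convention for what comes next: unless something else is named, barriers are counted from the complex of the two partners and given in electronic energy, in the gas phase, at B3LYP-D3(BJ)/def2-SVP. For the bonds you are about to watch, by bond order is meant the Wiberg bond order in the IAO basis, by charge the IAO charge.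

Now you walk the path from the reactant end. Keep your eyes on C5 and C9, and on C6 and N1: once 26% of the stretch of the path in which the bonds change lies behind, the electronic energy at B3LYP-D3(BJ)/def2-SVP in the gas phase has come to 4.5 kcal/mol above the complex of the two partners; C5-C9 measures 2.43 Å (bond order 0.19), C6-N1 measures 2.65 Å (0.10).

Where does the transition state lie? The transition state comes at 39% of the stretch of the path in which the bonds change.

How high is it? The calculation gives a 5.3 kcal/mol barrier in electronic energy above the complex of the two partners at B3LYP-D3(BJ)/def2-SVP in the gas phase. Right beside it stands a 6.9 kcal/mol barrier in electronic energy above the complex of the two partners at ωB97M-V/def2-TZVP//B3LYP-D3(BJ)/def2-SVP in the gas phase.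

Would you call that transition state early or late? Early or late is judged here by the bond orders: on average the two forming bonds have come 22% of their way at the transition state (early under 40%, late over 60%), which makes it early; the place on the way, in per cent of the stretch, is a second measure.

The path runs in two stages through a single transition state, with no minimum between them.

Now read C5-C9 and C6-N1 again: once 98% of the stretch of the path in which the bonds change lies behind, the electronic energy at B3LYP-D3(BJ)/def2-SVP in the gas phase has come to 42.5 kcal/mol below the complex of the two partners; C5-C9 measures 1.59 Å (bond order 0.96), C6-N1 measures 1.68 Å (0.86).

From the point at 98% of that stretch the energy has 15.8 kcal/mol yet to fall to the minimum at the product end of the path. The step comes out with a -58.3 kcal/mol reaction energy in electronic energy between the minima at the two ends of the path at B3LYP-D3(BJ)/def2-SVP in the gas phase. For steps of this kind the more reliable ωB97M-V/def2-TZVP puts the reaction energy about 7 kcal/mol lower than B3LYP-D3(BJ)/def2-SVP does, which would make it about -65 kcal/mol for this step.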